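`C/[N+:1]([O-:9])=[CH:8]/c1ccccc1F.N#CC[C:2]#[CH:6]`

How high is the barrier of one ring-forming step for each group on C8, and which other computed quantity changes from member to member along with it?

The position that varies is the group on C8, and seven groups are tried there: 2-fluorophenyl, 4-chlorophenyl, 3-cyanophenyl, tert-butyl, 3-chlorophenyl, 2-chlorophenyl and 4-fluorophenyl. The 2-fluorophenyl member is drawn as `C/[N+:1]([O-:9])=[CH:8]/c1ccccc1F.N#CC[C:2]#[CH:6]>>C[N:1]1[O:9][C:2](CC#N)=[CH:6][C@H:8]1c1ccccc1F`. In `C/[N+:1]([O-:9])=[CH:8]/c1ccccc1F`, C8 is double-bonded to N1, N1 carries a formal positive charge and a methyl group, and O9 carries a formal negative charge. The second reactant, `N#CC[C:2]#[CH:6]`, is common to all members; C2 and C6 are its triple-bonded carbons, C6 bears a hydrogen, and C2 bears a methylene linked to a cyano group.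

In all seven members C8-C6 forms and O9-C2 forms in the same step, and the reacting atoms form a ring of five atoms at the transition state. In the product as drawn, C8-N1 drops to a single bond, and C6-C2, triple in the reactant, stands double. The product ring runs through N1, O9, C2, C6 and C8.

What differs sits directly on C8, itself a reacting atom. By the atom attached to C8, the members fall into two kinds: in tert-butyl it is a saturated carbon bearing three methyl groups, and in the other six it is a carbon of a benzene ring. Those six divide by the place of the ring substituent. In 2-fluorophenyl and 2-chlorophenyl the halogen stands on the ring atom next to the attachment point; in 3-chlorophenyl and 3-cyanophenyl the substituent stands one atom on; in 4-chlorophenyl and 4-fluorophenyl it stands opposite the attachment point.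

Now the barriers. Energies are given in electronic energy at ωB97M-V/def2-TZVP//B3LYP-D3(BJ)/def2-SVP in the gas phase and a barrier is counted from the separated molecules, unless something else is named. In the calculation, the barrier in electronic energy above the separated molecules at ωB97M-V/def2-TZVP//B3LYP-D3(BJ)/def2-SVP in the gas phase for the 2-fluorophenyl member, 11.8 kcal/mol, and that for the 4-chlorophenyl member, 12.4 kcal/mol, are about the same. For the next pair, the barrier in electronic energy above the separated molecules at ωB97M-V/def2-TZVP//B3LYP-D3(BJ)/def2-SVP in the gas phase for the 3-cyanophenyl member, 12.4 kcal/mol, and that for the tert-butyl member, 12.4 kcal/mol, are about the same. Between two chlorine-bearing rings, the barrier in electronic energy above the separated molecules at ωB97M-V/def2-TZVP//B3LYP-D3(BJ)/def2-SVP in the gas phase for the 2-chlorophenyl member, 10.9 kcal/mol, is lower than that for the 3-chlorophenyl member, 12.1 kcal/mol. That leaves a 12.5 kcal/mol barrier in electronic energy above the separated molecules at ωB97M-V/def2-TZVP//B3LYP-D3(BJ)/def2-SVP in the gas phase for the 4-fluorophenyl member. The spread comes to a range of 1.6 kcal/mol between the lowest and the highest value of the barrier in electronic energy above the separated molecules at ωB97M-V/def2-TZVP//B3LYP-D3(BJ)/def2-SVP in the gas phase in the series.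

Does the reaction energy change alongside the barrier? The calculation gives a reaction energy for the tert-butyl member of -56.2 kcal/mol in electronic energy between the separate, relaxed molecules of the two sides at ωB97M-V/def2-TZVP//B3LYP-D3(BJ)/def2-SVP in the gas phase, a reaction energy for the 2-chlorophenyl member of -52.1 kcal/mol in electronic energy between the separate, relaxed molecules of the two sides at ωB97M-V/def2-TZVP//B3LYP-D3(BJ)/def2-SVP in the gas phase and a reaction energy for the 2-fluorophenyl member of -51.1 kcal/mol in electronic energy between the separate, relaxed molecules of the two sides at ωB97M-V/def2-TZVP//B3LYP-D3(BJ)/def2-SVP in the gas phase. Next stand a reaction energy for the 3-chlorophenyl member of -50.9 kcal/mol in electronic energy between the separate, relaxed molecules of the two sides at ωB97M-V/def2-TZVP//B3LYP-D3(BJ)/def2-SVP in the gas phase and a reaction energy for the 3-cyanophenyl member of -50.6 kcal/mol in electronic energy between the separate, relaxed molecules of the two sides at ωB97M-V/def2-TZVP//B3LYP-D3(BJ)/def2-SVP in the gas phase. The two remaining values are a reaction energy for the 4-chlorophenyl member of -50.3 kcal/mol in electronic energy between the separate, relaxed molecules of the two sides at ωB97M-V/def2-TZVP//B3LYP-D3(BJ)/def2-SVP in the gas phase and a reaction energy for the 4-fluorophenyl member of -50.1 kcal/mol in electronic energy between the separate, relaxed molecules of the two sides at ωB97M-V/def2-TZVP//B3LYP-D3(BJ)/def2-SVP in the gas phase.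

Two other quantities concern the transition state itself. As a convention for both, the charges are IAO charges and the bond orders are of Wiberg's kind, in the IAO basis, at B3LYP-D3(BJ)/def2-SVP. What charge does O9 carry there? Taking the members side by side, in rising order of the charge on O9 at the transition state: the tert-butyl member, -0.46 e; the 2-chlorophenyl member, -0.43 e, and the 2-fluorophenyl member, -0.43 e, and the 3-chlorophenyl member, -0.43 e, and the 3-cyanophenyl member, -0.43 e, and the 4-chlorophenyl member, -0.43 e, and the 4-fluorophenyl member, -0.43 e, about the same.

How far have the two new bonds come? As to the position on the path, the transition state is early in all seven members. For the group attached through a saturated carbon, C8-C6 has made 32% of its change in bond order at the transition state of the tert-butyl member, and O9-C2 has made 26% of its change in bond order. For the group with chlorine next to the attachment point, C8-C6 has made 34% of its change in bond order at the transition state of the 2-chlorophenyl member, and O9-C2 has made 31% of its change in bond order. For the group with fluorine opposite the attachment point, C8-C6 has made 34% of its change in bond order at the transition state of the 4-fluorophenyl member, and O9-C2 has made 32% of its change in bond order.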